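Start with what stands on the reacting atoms in `COC(=O)[c:8]1c(=O)o[cH:2][cH:4][cH:7]1.c1cc([CH:1]=[CH2:6])cs1>>COC(=O)[C@:8]12C(=O)O[C@H:2]([CH:4]=[CH:7]1)[C@@H:1](c1ccsc1)[CH2:6]2`. As drawn, from left to right, this step is a Diels-Alder reaction of a 2-pyrone with an alkene. The pyrone, `COC(=O)[c:8]1c(=O)o[cH:2][cH:4][cH:7]1`, is a six-membered ring with one ring oxygen and a lactone carbonyl. C8 carries the methyl ester group and is bonded to the lactone carbonyl carbon. C2 is the other reacting atom of this ring: it has one hydrogen and is bonded to the ring oxygen. Between them lie C7 and C4, each with one hydrogen. The alkene, `c1cc([CH:1]=[CH2:6])cs1`, is a thiophene with a vinyl group on a ring carbon one atom removed from sulfur. C1 is the vinyl carbon attached to the thiophene ring and has one hydrogen; C6 is the methylene end. The product side is one molecule, `COC(=O)[C@:8]12C(=O)O[C@H:2]([CH:4]=[CH:7]1)[C@@H:1](c1ccsc1)[CH2:6]2`, a bridged lactone. C8-C6 forms. C2-C1 forms. The drawing has no bond that breaks. C8-C7 drops to a single bond; C4-C2 drops to a single bond; C6-C1 drops to a single bond. C7-C4 rises to a double bond. The product has a new six-membered carbon ring, and the lactone carbonyl carbon and the ring oxygen form a bridge between C8 and C2. The drawing fixes stereocentres at C8, C2 and C1. All energies are electronic energies in the gas phase; the geometries come from B3LYP-D3(BJ)/def2-SVP and stay the same at both levels; each reaction energy is taken between the separate, relaxed molecules of the two sides. The reaction energy of this step is -23.3 kcal/mol at B3LYP-D3(BJ)/def2-SVP, -30.1 kcal/mol at ωB97M-V/def2-TZVP; that is a shift of -6.8 kcal/mol. Within the class, over 317 counted steps, the shift has its median at -5.2 kcal/mol; -6.4 kcal/mol to -4.2 kcal/mol holds eight of ten; among those counted, this step lies under that span. With a further step of this class in hand, its reaction energy at B3LYP-D3(BJ)/def2-SVP less 5.2 kcal/mol stands for the one at ωB97M-V/def2-TZVP, with a margin of 1.2 kcal/mol (how far that span reaches from its median); such a margin covers the move from one level to the other and says nothing of the error left at the second. On this step: -23.3 kcal/mol less 5.2 kcal/mol gives -28.5 kcal/mol; the calculation at ωB97M-V/def2-TZVP has -30.1 kcal/mol, 1.6 kcal/mol away, outside the margin.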